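`C[C:3](C)=[N+:5]=[N-:4].C[C:8](C)=[CH2:1]>>C[C:3]1(C)[N:5]=[N:4][CH2:1][C:8]1(C)C`

`C[C:3](C)=[N+:5]=[N-:4].CO[C:8](C)=[CH2:1]>>CO[C@:8]1(C)[C:3](C)(C)[N:5]=[N:4][CH2:1]1`

The two reactions shown share their class: either one, taken from left to right as drawn, is a 1,3-dipolar cycloaddition of a diazo compound to an alkene.

Both reactions, the methyl member and the methoxy member, start from the same diazo compound: C3 carries two methyl groups and is double-bonded to N5, which is double-bonded to the terminal N4, with a formal plus on N5 and a formal minus on N4. The second molecule on the left-hand side is an alkene in each, with C8 double-bonded to the methylene end C1. The right-hand side is one molecule in each: a five-membered ring running C3, N5, N4, C1, C8 and back to C3, with no formal charges left. New on the right-hand side, for both members: the C3-C8 bond and the N4-C1 bond. Of the double bonds, C3-N5 drops to a single bond, and C8-C1 drops to a single bond. One group is changed. On C8 the methyl member has two methyl groups; the methoxy member has one methyl group and one methoxy group, bound through its oxygen. That methoxy group sits directly on C8, an atom whose bonds change: on the left-hand side on the alkene carbon, on the right-hand side on the ring carbon joined to C3 and C1.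

What is compared throughout is the electronic reaction energy at B3LYP-D3(BJ)/def2-SVP; the structures of reactants and products were optimised once, in the gas phase, and both media use them; for both members the reaction energy is taken between the separate, relaxed molecules of the two sides, right-hand side less left-hand side; a difference of 1.0 kcal/mol or less is too close to call; above that, the lower reaction energy is the more negative or less positive one.

For the reaction energy in the gas phase the calculation returns -31.2 kcal/mol for the methyl member and -26.4 kcal/mol for the methoxy member, so that the methyl member lies 4.8 kcal/mol lower.

In a conductor-like polarizable continuum model of toluene the methyl member shows a reaction energy of -32.3 kcal/mol, the methoxy member one of -27.4 kcal/mol; the methyl member's reaction energy is the lower of the two, by 4.9 kcal/mol.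

The methoxy member's reaction energy less the methyl member's equals the energy of an exchange on paper, in which the methoxy member's reaction runs forwards and the methyl member's backwards.

The step from the gas phase to the conductor-like model of toluene changes the reaction energy of the methyl member by -1.1 kcal/mol and that of the methoxy member by -1.0 kcal/mol; with its sign, the difference is +4.8 kcal/mol before and +4.9 kcal/mol after the change, 0.1 kcal/mol apart.

The count for this class covers 132 pairs built from 150 reactions: one reaction energy shifts by 0.9 kcal/mol and a pair's difference by 0.3 kcal/mol (median sizes); in eight pairs out of ten the difference changes by 0.7 kcal/mol at most; of 92 pairs with a lower member in the gas phase, that member is still the lower in the conductor-like model of toluene in 88, the other one in none, and the call is too close in 4; this pair is part of that count.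

For a pair of the class that was not counted, take the difference as it stands in the gas phase and use that value in the conductor-like model of toluene: eight pairs out of ten stay within 0.7 kcal/mol; in 88 of the 92 ranked pairs the lower member stays the same; the 0.3 kcal/mol of a difference compares with 0.9 kcal/mol for a reaction energy on its own: at least double; the accuracy of the continuum model is not what these counts test.

The rule, applied to this pair, misses by 0.1 kcal/mol, within the 0.7 kcal/mol allowed; and the methyl member keeps the lower reaction energy from the gas phase to the conductor-like model of toluene.

How often such an estimate holds was counted on some computed cases of the class; for further cases it may hold less often.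

On the same geometries the more reliable ωB97M-V/def2-TZVP gives gas-phase reaction energies of -39.2 kcal/mol for the methyl member and -34.1 kcal/mol for the methoxy member.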